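Which bonds have to be made and broken in `C[O:5][C:1]Cl.CC(C)(C)[SiH:6](C)C>>CC(C)(C)[Si:6](C)(C)[C@@H:1](Cl)[O:5]C`, and what does each molecule carry at its reacting atoms?

C1-Si6 and C1-H6 have to be made, and Si6-H6 has to be broken. As drawn, from left to right, this step is an insertion of a singlet carbene into the Si-H bond of a hydrosilane. The carbene `C[O:5][C:1]Cl` is chloro(methoxy)carbene: its carbon, C1, is bonded to a chlorine atom and to O5, and it carries no hydrogen. O5 in turn bears a methyl group. The hydrosilane `C[SiH:6](C)C(C)(C)C` is tert-butyldimethylsilane: its silicon, Si6, carries H6, two methyl groups and a tert-butyl group. On the right of the arrow stands one molecule, `C[O:5][C@H:1](Cl)[Si:6](C)(C)C(C)(C)C`. H6 passes from Si6 to C1, and Si6 takes up C1 as its new partner in the same step. C1, with two neighbours on the left of the arrow, has four on the right: Si6, the former H6, O5 and the chlorine atom. These four are all different, C1 is a stereocentre in the product, and the product is drawn as one enantiomer.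

Electronic energies in the gas phase are used throughout; each reaction energy is taken between the separate, relaxed molecules of the two sides; one set of geometries, optimised at B3LYP-D3(BJ)/def2-SVP, serves both levels. This step's reaction energy is -64.8 kcal/mol at M06-2X/def2-TZVP and -63.5 kcal/mol at ωB97M-V/def2-TZVP; the shift is +1.3 kcal/mol. Among the 41 steps counted for this class, the same change of level shifts the reaction energy by +1.9 kcal/mol in the median, by +1.5 kcal/mol to +2.4 kcal/mol in eight of ten; this step is not among those counted; it lies under that span. On a further step of the class, the class's rule gives that step's reaction energy at ωB97M-V/def2-TZVP as the one at M06-2X/def2-TZVP plus 1.9 kcal/mol, give or take 0.5 kcal/mol (how far that span reaches from its median); such a margin covers the move from one level to the other and says nothing of the error left at the second. Worked on this step, -64.8 kcal/mol plus 1.9 kcal/mol makes -62.9 kcal/mol, where ωB97M-V/def2-TZVP gives -63.5 kcal/mol; the difference, 0.6 kcal/mol, is outside the margin; if the 1.9 kcal/mol is left out, the gap comes to 1.3 kcal/mol.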